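`CC[N:8]=[N+:5]=[N-:9].C/[CH:3]=[CH:7]\[N+](=O)[O-]>>CC[N:8]1[N:5]=[N:9][C@H:7]([N+](=O)[O-])[C@@H:3]1C`

`C=C[N:8]=[N+:5]=[N-:9].C/[CH:3]=[CH:7]\[N+](=O)[O-]>>C=C[N:8]1[N:5]=[N:9][C@@H:7]([N+](=O)[O-])[C@H:3]1C`

As drawn, from left to right, either reaction is a 1,3-dipolar cycloaddition of an azide to an alkene.

The single change between the two structures is the group on N8: the ethyl member starts from ethyl azide, the vinyl member from vinyl azide. Each azide is a chain of three nitrogens, N8, N5 and N9, with N5 in the middle and the ethyl or vinyl group attached at the N8 end. The alkene partner is the same in both reactions: a propene with a nitro group on one end of its double bond. C3 carries the methyl group, C7 carries the nitro group, and C3-C7 is the double bond. In both reactions two bonds form, N8-C3 and N9-C7. No bond breaks as drawn, and C3-C7 and N5-N8 each drop to a single bond. The changed group therefore sits directly on a reacting atom, N8, which gains a bond to C3. Each product is a five-membered ring made of N8, N5, N9, C7 and C3, with a double bond between N5 and N9. In the ring, N8 carries the ethyl or vinyl group, C7 the nitro group and C3 the methyl group. C3 and C7 are both stereocentres. The vinyl member's product keeps the carbon-carbon double bond of its vinyl group.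

The two barriers have one kind of zero: the separated molecules; two barriers that lie 1.0 kcal/mol or less apart count as too close to call; electronic energy and the gas phase hold for every barrier here; both levels are asked on one set of geometries, optimised at B3LYP-D3(BJ)/def2-SVP.

The ethyl member's barrier stands at 18.6 kcal/mol and the vinyl member's at 20.6 kcal/mol at M06-2X/def2-TZVP, a gap of 2.0 kcal/mol with the ethyl member as the lower.

At ωB97M-V/def2-TZVP, the ethyl member has a barrier of 16.5 kcal/mol and the vinyl member one of 18.5 kcal/mol; between the two lies a gap of 2.0 kcal/mol, the ethyl member being the lower.

Going from M06-2X/def2-TZVP to ωB97M-V/def2-TZVP, the barrier of the ethyl member moves by -2.1 kcal/mol, that of the vinyl member by -2.1 kcal/mol: taken as the vinyl member's barrier less the ethyl member's, the gap is +2.0 kcal/mol before the change and after, no move to the tenth.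

With 490 pairs of 505 reactions of this class counted, a single barrier moves by a median of 2.3 kcal/mol, the gap of a pair by a median of 0.2 kcal/mol, signs left aside; eight of ten gaps keep within 0.4 kcal/mol; among the 271 pairs with a called gap at M06-2X/def2-TZVP the order is the same at ωB97M-V/def2-TZVP for 256, the other way round for none and too close to call for 15; this pair is one of those counted.

If a further pair of this class is in question, the gap at ωB97M-V/def2-TZVP is usually found within 0.4 kcal/mol of the gap at M06-2X/def2-TZVP; a barrier by itself moves by 2.3 kcal/mol in the median, at least twice as far as a gap (0.2 kcal/mol); these numbers leave aside how near either level comes to the truth.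

Here the gap moves by 0.0 kcal/mol and so lies within the 0.4 kcal/mol that eight of ten keep; the ethyl member has the lower barrier at M06-2X/def2-TZVP and at ωB97M-V/def2-TZVP alike: the order holds.

How often such an estimate holds was counted on some computed cases of the class; for further cases it may hold less often.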